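Which of the two new bonds in this step closes first?

The step as drawn: `C[C:5](C)=[S+:1][O-:8].Fc1cccc([C:3]#[CH:9])c1>>C[C:5]1(C)[S:1][O:8][C:3](c2cccc(F)c2)=[CH:9]1`.

As drawn, from left to right, this step is a 1,3-dipolar cycloaddition of a sulfine (a thiocarbonyl oxide) to an alkyne.

Partner A is `C[C:5](C)=[S+:1][O-:8]`, which bears S1, C5 and O8, and partner B is `[CH:9]#[C:3]c1cccc(F)c1`, which bears C3 and C9.

Reading the drawing: in partner A, C5 carries two methyl groups and is double-bonded to S1, and S1 carries O8, with a formal plus charge on sulfur and a formal minus charge on oxygen. In partner B, C9 is the terminal alkyne carbon with its hydrogen, and C3 carries the fluorophenyl ring, with the fluorine meta to the alkyne. Two bonds form: C5-C9 and O8-C3. They tie both ends of partner A to both ends of partner B, so a five-membered ring closes through S1, C5, C9, C3 and O8. C5-S1 drops to a single bond, and C9-C3 goes from triple to double. One new bond pairs two carbons; the other pairs oxygen with the aryl-bearing carbon. Open questions: how far apart are these atoms at the saddle point, does either bond run ahead, does an intermediate sit between the two ends, and what does the climb cost?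

Charges are IAO charges and bond orders are Wiberg bond orders in the IAO basis, at B3LYP-D3(BJ)/def2-SVP.

The optimised structure has C5-C9 at 2.06 Å and O8-C3 at 2.49 Å at the transition state. For comparison, the finished ring has C5-C9 measuring 1.51 Å at the product end of the path and O8-C3 measuring 1.36 Å. In bond orders the saddle point has C5-C9 with a bond order of 0.42 at the transition state and O8-C3 with a bond order of 0.18. Counted as progress, C5-C9 has made 42% of its change in bond order, and O8-C3 has made 17% of its change in bond order. Along the path O8-C3 lags behind C5-C9. Inside the partners, the saddle point has C5-S1 with a bond order of 1.23 at the transition state, S1-O8 with a bond order of 1.19 and C9-C3 with a bond order of 2.42. The structure has a single imaginary frequency of 410i cm-1, and C5-C9 makes up 83% of the stretching of the two forming bonds in the imaginary mode.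

Where does this point lie between the two ends? The transition state is early, and the path has a single stage.

Which partner gives electrons? The frontier orbitals are the place to ask. The gap from the HOMO of partner A to the LUMO of partner B at B3LYP-D3(BJ)/def2-SVP, 5.0 eV, and the gap from the HOMO of partner B to the LUMO of partner A at B3LYP-D3(BJ)/def2-SVP, 5.0 eV, are about the same.

How high is the climb? For the energies from here on, the level is PBE0-D3(BJ)/def2-TZVP//B3LYP-D3(BJ)/def2-SVP in the gas phase, the energies are given in enthalpy and a barrier is counted from the separated molecules, unless something else is named. The calculation gives a barrier of 19.1 kcal/mol at PBE0-D3(BJ)/def2-TZVP//B3LYP-D3(BJ)/def2-SVP in the gas phase, in enthalpy, above the separated molecules.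

What does it cost to bend each partner into shape? The electronic distortion energy of partner B at B3LYP-D3(BJ)/def2-SVP in the gas phase, 8.7 kcal/mol, is smaller than that of partner A, 15.9 kcal/mol. The 15.9 kcal/mol of electronic energy to distort partner A, the 8.7 kcal/mol of electronic energy to distort partner B and the electronic interaction energy of -11.4 kcal/mol between them add up to the barrier of 13.2 kcal/mol in electronic energy above the separated molecules at B3LYP-D3(BJ)/def2-SVP in the gas phase.

Where does the step end? The end of the step comes at a reaction energy of -46.8 kcal/mol at PBE0-D3(BJ)/def2-TZVP//B3LYP-D3(BJ)/def2-SVP in the gas phase, in enthalpy, between the separate, relaxed molecules of the two sides.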